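I start with the two esters as drawn: `[O:6]=[CH:7][O:5][CH2:8][CH2:4]C(F)(F)F` and `C[CH2:4][CH2:8][O:5][CH:7]=[O:6]`. Both have the same end. C7 carries one hydrogen, a double bond to O6 and a single bond to O5. O5 is joined to the methylene C8, and C8 is joined to C4. C4 carries H4, the hydrogen that moves. One thing differs. C4 bears a trifluoromethyl group in the 3,3,3-trifluoropropyl member and a methyl group in the propyl member. So the change sits directly on a reacting atom.

Now the step itself, written for the 3,3,3-trifluoropropyl member: `FC(F)(F)[CH2:4][CH2:8][O:5][CH:7]=[O:6]>>[OH:6][CH:7]=[O:5].FC(F)(F)[CH:4]=[CH2:8]`. H4-O6 forms. H4-C4 breaks. C8-O5 breaks. C4-C8 rises to a double bond, O5-C7 rises to a double bond, and C7-O6 drops to a single bond. The reacting atoms form a ring of six atoms at the transition state. Both members give `O=CO` and an alkene: `C=CC(F)(F)F` in one case, `C=CC` in the other.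

What would the structures lead one to expect? The forecaster reasoned that the trifluoromethyl group would make H4 more acidic and ease its transfer to O6. The forecaster argued that the breaking C8-O5 bond would leave partial positive charge on C8. The trifluoromethyl group should pull electron density away from C8 through the chain. The forecaster judged that this inductive effect would outweigh the gain in acidity. The forecaster concluded that the propyl member would have the lower barrier. The forecaster guessed a size for the gap as well.

The level is ωB97M-V/def2-TZVP//B3LYP-D3(BJ)/def2-SVP in the gas phase and the energies are given in electronic energy, unless something else is named; a barrier is counted from the reactant at its lowest located minimum. The blind forecast that the propyl member would have the lower barrier does not hold: the barrier in electronic energy above the reactant at its lowest located minimum at ωB97M-V/def2-TZVP//B3LYP-D3(BJ)/def2-SVP in the gas phase for the propyl member, 53.7 kcal/mol, is higher than that for the 3,3,3-trifluoropropyl member, 50.8 kcal/mol. On the size of the gap, the blind forecast of 2.0 kcal/mol for the gap by which the propyl member would lie below the other, both barriers taken in electronic energy above the reactant at its lowest located minimum at ωB97M-V/def2-TZVP//B3LYP-D3(BJ)/def2-SVP in the gas phase, came out 4.9 kcal/mol too large. I fix the result for the pair: the barrier in electronic energy above the reactant at its lowest located minimum at ωB97M-V/def2-TZVP//B3LYP-D3(BJ)/def2-SVP in the gas phase of the 3,3,3-trifluoropropyl member lies 2.9 kcal/mol below that of the propyl member.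

Now I look inside the two transition states. Bond orders are Wiberg bond orders in the IAO basis, at B3LYP-D3(BJ)/def2-SVP. The changed group stands on C4. The next bond to ask about is H4-C4. H4-C4 at the transition state of the propyl member, 1.31 Å, is shorter than that bond at the transition state of the 3,3,3-trifluoropropyl member, 1.42 Å. In terms of bond order, the share of its change in bond order that H4-C4 has made at the transition state of the propyl member, 52%, is smaller than that at the transition state of the 3,3,3-trifluoropropyl member, 60%.

H4 is bound for O6. I go there next. H4-O6 at the transition state of the propyl member, 1.33 Å, is longer than that bond at the transition state of the 3,3,3-trifluoropropyl member, 1.20 Å. The share of its change in bond order that H4-O6 has made at the transition state of the 3,3,3-trifluoropropyl member, 55%, is larger than that at the transition state of the propyl member, 45%.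

That leaves C8-O5, the bond between the chain and the ester oxygen. I take its bond order now and keep its length for the end. The share of its change in bond order that C8-O5 has made at the transition state of the 3,3,3-trifluoropropyl member, 51%, is smaller than that at the transition state of the propyl member, 61%.

Where does each saddle point sit on the path? The transition state is central in both members. And where does the step end? The reaction energy in electronic energy between the separate, relaxed molecules of the two sides at ωB97M-V/def2-TZVP//B3LYP-D3(BJ)/def2-SVP in the gas phase for the propyl member, 17.3 kcal/mol, is lower than that for the 3,3,3-trifluoropropyl member, 19.7 kcal/mol.

Back to the C8-O5 distance. C8-O5 at the transition state of the 3,3,3-trifluoropropyl member, 1.88 Å, is shorter than that bond at the transition state of the propyl member, 2.02 Å. Does the C8-O5 distance at the transition state go along with the barrier in this pair?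

In this pair the lower barrier in electronic energy above the reactant at its lowest located minimum at ωB97M-V/def2-TZVP//B3LYP-D3(BJ)/def2-SVP in the gas phase goes with the shorter C8-O5 distance at the transition state.

One last pair of numbers. The barrier in electronic energy above the reactant at its lowest located minimum at B3LYP-D3(BJ)/def2-SVP in the gas phase for the 3,3,3-trifluoropropyl member, 47.7 kcal/mol, is lower than that for the propyl member, 49.8 kcal/mol.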